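The bonds I have to account for stand in this drawing: `C/[CH:3]=[CH:9]\[CH2:6][O:7]/[CH:5]=[CH:8]/c1cccc(F)c1>>C[C@H:3]([CH:9]=[CH2:6])[C@@H:8](c1cccc(F)c1)[CH:5]=[O:7]`. C8-C3 forms. O7-C6 breaks. The step drawn here, read from left to right, is a Claisen-type [3,3]-sigmatropic rearrangement of an allyl vinyl or allyl aryl ether, sulfide or amine.

I walk along the chain and commit to each change. O7 sits between C5 and C6 in the reactant. C5-O7 rises to a double bond, and that makes the aldehyde group on C8. C6-C9 rises to a double bond, and that makes the vinyl group on C3. C8-C5 drops to a single bond. C9-C3 drops to a single bond. C8 keeps its fluorophenyl ring, and C3 keeps its methyl group.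

I fix the structures now: the saddle point and the minima on both sides, optimised at B3LYP-D3(BJ)/def2-SVP. At the saddle point the reacting atoms form a ring of six atoms, a chair. Every other level I use is a single point on these structures.

Three questions are open. How high is the barrier? How far does that number differ from level to level? What reaction energy does each level give?

I settle my convention: energies are given in electronic energy at B3LYP-D3(BJ)/def2-SVP in the gas phase and a barrier is counted from the reactant at its lowest located minimum, unless something else is named. I start at the geometry's own level, where the step costs a barrier of 25.0 kcal/mol above the reactant at its lowest located minimum, in electronic energy at B3LYP-D3(BJ)/def2-SVP in the gas phase. Now the single points. The one I take up here comes to a barrier of 29.6 kcal/mol above the reactant at its lowest located minimum, in electronic energy at B3LYP/6-31G(d)//B3LYP-D3(BJ)/def2-SVP in the gas phase. Beside it I write a barrier of 31.2 kcal/mol above the reactant at its lowest located minimum, in electronic energy at B3LYP/def2-SVP//B3LYP-D3(BJ)/def2-SVP in the gas phase. Then I have a barrier of 32.4 kcal/mol above the reactant at its lowest located minimum, in electronic energy at M06-2X/def2-TZVP//B3LYP-D3(BJ)/def2-SVP in the gas phase. I note a barrier of 27.6 kcal/mol above the reactant at its lowest located minimum, in electronic energy at PBE0-D3(BJ)/def2-TZVP//B3LYP-D3(BJ)/def2-SVP in the gas phase. I close this list with a barrier of 31.3 kcal/mol above the reactant at its lowest located minimum, in electronic energy at ωB97X-D/def2-TZVP//B3LYP-D3(BJ)/def2-SVP in the gas phase.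

Now the far end of the path, the product against the reactant. The geometry's own level has a reaction energy of -11.8 kcal/mol between the reactant and the product, each at its lowest located minimum, in electronic energy at B3LYP-D3(BJ)/def2-SVP in the gas phase. The single points follow in the same order. I write down a reaction energy of -7.1 kcal/mol between the reactant and the product, each at its lowest located minimum, in electronic energy at B3LYP/6-31G(d)//B3LYP-D3(BJ)/def2-SVP in the gas phase. Next comes a reaction energy of -6.4 kcal/mol between the reactant and the product, each at its lowest located minimum, in electronic energy at B3LYP/def2-SVP//B3LYP-D3(BJ)/def2-SVP in the gas phase. Then I have a reaction energy of -11.3 kcal/mol between the reactant and the product, each at its lowest located minimum, in electronic energy at M06-2X/def2-TZVP//B3LYP-D3(BJ)/def2-SVP in the gas phase. I note a reaction energy of -11.6 kcal/mol between the reactant and the product, each at its lowest located minimum, in electronic energy at PBE0-D3(BJ)/def2-TZVP//B3LYP-D3(BJ)/def2-SVP in the gas phase. I end this list with a reaction energy of -13.9 kcal/mol between the reactant and the product, each at its lowest located minimum, in electronic energy at ωB97X-D/def2-TZVP//B3LYP-D3(BJ)/def2-SVP in the gas phase.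

Back to the barrier, one level at a time, each set against the geometry's own level. I begin here: with B3LYP-D3(BJ)/def2-SVP as the reference, B3LYP/6-31G(d)//B3LYP-D3(BJ)/def2-SVP gives a barrier, counted from the reactant at its lowest located minimum, that is 4.6 kcal/mol higher, in electronic energy in the gas phase. Next, with B3LYP-D3(BJ)/def2-SVP as the reference, B3LYP/def2-SVP//B3LYP-D3(BJ)/def2-SVP gives a barrier, counted from the reactant at its lowest located minimum, that is 6.2 kcal/mol higher, in electronic energy in the gas phase. Then, with B3LYP-D3(BJ)/def2-SVP as the reference, M06-2X/def2-TZVP//B3LYP-D3(BJ)/def2-SVP gives a barrier, counted from the reactant at its lowest located minimum, that is 7.4 kcal/mol higher, in electronic energy in the gas phase. I go on: with B3LYP-D3(BJ)/def2-SVP as the reference, PBE0-D3(BJ)/def2-TZVP//B3LYP-D3(BJ)/def2-SVP gives a barrier, counted from the reactant at its lowest located minimum, that is 2.6 kcal/mol higher, in electronic energy in the gas phase. Finally, with B3LYP-D3(BJ)/def2-SVP as the reference, ωB97X-D/def2-TZVP//B3LYP-D3(BJ)/def2-SVP gives a barrier, counted from the reactant at its lowest located minimum, that is 6.3 kcal/mol higher, in electronic energy in the gas phase.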